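In `CC[S:9]C`, S9 carries a methyl group and an ethyl group. In `Clc1ccc([C:3](=[O:7])[O:5][OH:6])cc1`, a peroxy chain links C3 through O5 to O6, and O6 ends in H6. C3 also bears the double-bonded O7 and a benzene ring with chlorine at the ring position opposite C3. The step as drawn is `CC[S:9]C.Clc1ccc([C:3](=[O:7])[O:5][OH:6])cc1>>CC[S@:9](C)=[O:6].Clc1ccc([C:3]([OH:7])=[O:5])cc1`. The step drawn here, read from left to right, is an oxidation of a sulfide or thiophene at sulfur by a peracid. Two bonds form, S9-O6 and H6-O7, and two break, O6-H6 and O6-O5. O6 therefore passes from the peroxy chain to sulfur, H6 passes from O6 to O7, and O5 remains on C3 in the carboxylic acid.

From these structures one would expect the sulfur to be a good, soft nucleophile. The forecaster reasoned that two alkyl groups would raise the energy of the sulfur lone pair. It reasoned that the chlorine would make the departing acid a better leaving group. Transfer of O6 to S9 should therefore be fairly facile. The forecaster pictured the sulfur lone pair pushing into the antibonding orbital of O6-O5. The forecaster reasoned that formation of S9-O6 and cleavage of O6-O5 would be coupled through this one orbital interaction. Those two bonds should then change together, with neither clearly ahead at the transition state. The forecaster expected that transition state to be central, with S9-O6 part-formed and O6-O5 part-broken. The shift of H6 from O6 to O7 should need no separate intermediate, so the path was expected to run in one stage.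

For the numbers that come next, what follows is electronic energy at B3LYP-D3(BJ)/def2-SVP in the gas phase wherever nothing else is named, with each barrier counted from the complex of the two partners. Bond orders are Wiberg bond orders in the IAO basis. For the atoms S9, O6 and H6, 24% into the stretch of the path in which the bonds change, the electronic energy at B3LYP-D3(BJ)/def2-SVP in the gas phase stands at 12.5 kcal/mol above the complex of the two partners; S9-O6 is 2.33 Å long (bond order 0.28), H6-O7 is 1.73 Å long (0.11), O6-H6 is 1.00 Å long (0.74), O6-O5 is 1.67 Å long (0.68). Where does the transition state lie? The transition state lies at 36% of the stretch of the path in which the bonds change. The blind forecast that the transition state would be central does not hold: judged by how far the bond changes have come, the transition state is early. How high is the saddle point? The calculation assigns it a barrier of 13.3 kcal/mol in electronic energy above the complex of the two partners at B3LYP-D3(BJ)/def2-SVP in the gas phase, and beside it stands a barrier of 19.2 kcal/mol in electronic energy above the complex of the two partners at ωB97M-V/def2-TZVP//B3LYP-D3(BJ)/def2-SVP in the gas phase. The blind forecast of 13.0 kcal/mol for the barrier in electronic energy above the complex of the two partners at B3LYP-D3(BJ)/def2-SVP in the gas phase was 0.3 kcal/mol too low, which counts as a hit.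

Do the bonds change together or one after the other? Along the path O6-O5 changes before O6-H6, and along the path O6-H6 lags behind S9-O6. The blind forecast that the two bonds would change together along the path is left without a verdict here. For the shape of the path as a whole, the forecast that the path would run in one stage holds: the path runs in one stage. At O6 and H6, 99% into the stretch of the path in which the bonds change, the electronic energy at B3LYP-D3(BJ)/def2-SVP in the gas phase stands at 16.5 kcal/mol below the complex of the two partners; S9-O6 is 1.60 Å long (bond order 1.07), H6-O7 is 1.14 Å long (0.59), O6-H6 is 1.45 Å long (0.26), O6-O5 is 2.33 Å long (0.02). The point at 99% of that stretch is not the path's end: its energy stands 27.8 kcal/mol above the minimum at the product end of the path. The whole path has a reaction energy in electronic energy between the minima at the two ends of the path at B3LYP-D3(BJ)/def2-SVP in the gas phase that comes to -44.3 kcal/mol. The def2-SVP basis is too small for the bonds of oxidised sulfur. With the geometries unchanged, a better level, ωB97M-V/def2-TZVP, gives this step a reaction energy of -55.4 kcal/mol.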